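`C[C:5]#[N+:4][O-:9].C/[CH:1]=[N:3]/c1ccc([N+](=O)[O-])cc1`

Five atoms make the ring in which the bonds change: C5, N4, O9, C1 and N3. I write the reaction out: `C[C:5]#[N+:4][O-:9].C/[CH:1]=[N:3]/c1ccc([N+](=O)[O-])cc1>>C[C:5]1=[N:4][O:9][C@H:1](C)[N:3]1c1ccc([N+](=O)[O-])cc1`. C5, N4 and O9 are the three-atom chain of `C[C:5]#[N+:4][O-:9]`. C1 and N3 are the double-bonded pair of `C/[CH:1]=[N:3]/c1ccc([N+](=O)[O-])cc1`. Two bonds form, C5-N3 and O9-C1, and that closes the ring. N3-C1 drops to a single bond, and C5-N4 drops from a triple to a double bond. I also note the nitrophenyl ring on N3. It stays in place from start to end.

That was the methyl member. Now I swap one group. The cyano member takes `N#C[C:5]#[N+:4][O-:9]` as its partner and keeps `C/[CH:1]=[N:3]/c1ccc([N+](=O)[O-])cc1`. The methyl group on C5 becomes a cyano group. Nothing else changes. Where does the change sit? Right on C5, an atom of the new bond C5-N3. O9, the end of the other new bond, is joined to C5 through N4.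

I have three questions. What does the swap do to the barrier? What happens at C5-N3, the bond on the changed atom? What happens at O9-C1, two bonds away from C5?

Barrier comes first, and for that I need my terms. Energies are given in electronic energy at ωB97M-V/def2-TZVP//B3LYP-D3(BJ)/def2-SVP in the gas phase and a barrier is counted from the separated molecules, unless something else is named. I put the two members side by side. Going from the methyl member to the cyano member raises the barrier in electronic energy above the separated molecules at ωB97M-V/def2-TZVP//B3LYP-D3(BJ)/def2-SVP in the gas phase by 1.5 kcal/mol, from 9.1 kcal/mol to 10.6 kcal/mol. I set the energies from the geometry calculation next to that: the barrier in electronic energy above the separated molecules at B3LYP-D3(BJ)/def2-SVP in the gas phase for the cyano member, 8.1 kcal/mol, is higher than that for the methyl member, 6.1 kcal/mol.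

Now I go to the transition states, one bond at a time. I fix one more term here: by bond order is meant the Wiberg bond order in the IAO basis, by charge the IAO charge, at B3LYP-D3(BJ)/def2-SVP. Where on the path do these saddle points sit? The transition state is early in both members.

I start at the changed atom. In the optimised structures, C5-N3 at the transition state of the cyano member, 1.97 Å, is shorter than that bond at the transition state of the methyl member, 2.02 Å. I move along the ring to the other new bond. There, O9-C1 at the transition state of the methyl member, 2.27 Å, is shorter than that bond at the transition state of the cyano member, 2.57 Å. I stay with the cyano member and compare its two bonds: C5-N3 is further along than O9-C1 at the transition state of the cyano member.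

Charges now, atom by atom. I begin with C5, the carbon that carries the group: the charge on C5 at the transition state of the cyano member, 0.03 e, is more negative than that at the transition state of the methyl member, 0.11 e. I go on to O9: the charge on O9 at the transition state of the cyano member, -0.35 e, is more positive than that at the transition state of the methyl member, -0.39 e. C1 is the atom that bonds to O9: the charge on C1 at the transition state of the methyl member, 0.08 e, and that at the transition state of the cyano member, 0.08 e, are about the same. N3 is the nitrogen that bonds to C5: the charge on N3 at the transition state of the cyano member, -0.20 e, is more positive than that at the transition state of the methyl member, -0.26 e.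

Where does the step end? Each member ends in the closed five-membered ring. The reaction energy in electronic energy between the separate, relaxed molecules of the two sides at ωB97M-V/def2-TZVP//B3LYP-D3(BJ)/def2-SVP in the gas phase for the methyl member, -43.2 kcal/mol, and that for the cyano member, -42.4 kcal/mol, are about the same.

One question is left. Does the charge on N3 go along with the barrier in this pair?

In this pair the lower barrier in electronic energy above the separated molecules at ωB97M-V/def2-TZVP//B3LYP-D3(BJ)/def2-SVP in the gas phase goes with the more negative charge on N3 at the transition state.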